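Groups sit on or next to the reacting atoms on both sides of this drawing: `CC(=O)[C:3]#[N+:4][O-:7].C[C:5]#[C:6]Br>>CC(=O)[c:3]1[n:4][o:7][c:5](C)[c:6]1Br`.

As drawn, from left to right, this step is a 1,3-dipolar cycloaddition of a nitrile oxide to an alkyne.

What is each molecule on the left? The nitrile oxide is a chain of C3, N4 and O7, with a triple bond C3-N4, a formal positive charge on N4 and a formal negative charge on O7. An acetyl group stands on C3, its carbonyl carbon bonded directly to that atom. The alkyne has a triple bond C5-C6, with a methyl group on C5 and a bromine atom on C6.

What is the molecule on the right? It is one neutral ring of five atoms, read round as C3, N4, O7, C5, C6. The bromine-bearing C6 is a neighbour of the acetyl-bearing C3, and the methyl-bearing C5 is a neighbour of O7.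

Which bonds are new? There are two, C3-C6 and O7-C5, each joining an atom of the nitrile oxide to an atom of the alkyne.

Which bonds are gone? No pair of bonded atoms comes apart. C3-N4 and C6-C5 each appear as a triple bond on the left and as a double bond in the ring on the right.

The energies are electronic, in the gas phase; one set of geometries, optimised at B3LYP-D3(BJ)/def2-SVP, serves both levels; by reaction energy is meant the difference between the separate, relaxed molecules of the two sides.

The reaction energy of this step is -85.1 kcal/mol at B3LYP-D3(BJ)/def2-SVP, -89.9 kcal/mol at ωB97M-V/def2-TZVP: the reaction energy shifts by -4.8 kcal/mol.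

Over 231 counted steps of this class, the median shift is -3.5 kcal/mol, with eight of ten between -4.5 kcal/mol and -2.6 kcal/mol; among those counted, this step lies under that span.

Given a further step of the class, the reaction energy at ωB97M-V/def2-TZVP is estimated as the one at B3LYP-D3(BJ)/def2-SVP less 3.5 kcal/mol, allowing 1.0 kcal/mol (how far that span reaches from its median); the margin tells how well the one level can stand in for the other in this class, not how accurate either is.

On this step: -85.1 kcal/mol less 3.5 kcal/mol gives -88.6 kcal/mol; at ωB97M-V/def2-TZVP the calculation gives -89.9 kcal/mol; the difference, 1.3 kcal/mol, is outside the margin.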